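Which bonds have to be made and broken in `C[S@:8](=[O:6])[S:5][CH2:7]c1ccccc1Cl>>C[S:8][OH:6].Clc1ccccc1[CH:7]=[S:5]`, and what does the calculation give for the barrier of this step?

The step drawn here, read from left to right, is a syn elimination of a thiosulfinate over five centres, giving a thiocarbonyl compound and a sulfenic acid.

H7-O6 forms, while H7-C7 and S5-S8 break, in the same step. C7-S5 rises to a double bond and S8-O6 drops to a single bond. The reactant is built around S8, a stereocentre as drawn, which carries a methyl group, the double-bonded O6 and S5. S5 links S8 to C7, a methylene carbon that bears H7, a second hydrogen and a phenyl ring with chlorine at the position ortho to C7. H7 is the hydrogen that passes, from C7 to O6. At the saddle point the reacting atoms H7, O6, S8, S5 and C7 form a ring of five atoms. One product is the sulfenic acid, in which S8 bears the methyl group and O6, and O6 bears the former H7. The other is the thiocarbonyl compound, in which C7 carries S5, the second hydrogen and the chlorinated ring.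

Every barrier here is an electronic energy at B3LYP-D3(BJ)/def2-SVP; a solvent model enters by single points alone, on the geometries optimised in the gas phase; every barrier is taken from the reactant at its lowest located minimum. From the gas phase to a conductor-like polarizable continuum model of acetonitrile this step's barrier goes from 15.8 kcal/mol to 16.2 kcal/mol: a change of +0.4 kcal/mol. Across the 89 steps counted in this class, the barrier shifts by a median of +0.9 kcal/mol, in eight of ten steps by +0.1 kcal/mol to +1.5 kcal/mol; this step is one of the counted; it lies within that span. With a further step of the class in view, to get the barrier in the conductor-like model of acetonitrile, add 0.9 kcal/mol to the one in the gas phase; the margin that goes with the estimate is 0.8 kcal/mol (so far does the span reach from its median); such a margin leaves the continuum model's own error aside; with 0.8 kcal/mol of margin on 0.9 kcal/mol, eight cases of ten share the sign of the shift, while its size runs from +0.1 kcal/mol to +1.5 kcal/mol. Taking this step as the case, 15.8 kcal/mol plus 0.9 kcal/mol is 16.7 kcal/mol, and the calculation in the conductor-like model of acetonitrile has 16.2 kcal/mol; the two lie 0.5 kcal/mol apart, inside the margin; without the 0.9 kcal/mol of the rule the gap is 0.4 kcal/mol, the smaller of the two: here the 0.9 kcal/mol takes the estimate further off. A basis as small as def2-SVP describes oxidised sulfur poorly. With the geometries unchanged, a better level, ωB97M-V/def2-TZVP, gives this step a gas-phase barrier of 26.5 kcal/mol.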